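The forecaster could see the two molecules, the bonds that change, the level, the medium and what was asked. It could see no number of the calculation: no energy, no length, no bond order. The step as drawn is `CC[C:6](C)=[C:3]=O.Fc1cc(F)cc([CH:2]=[O:9])c1>>CC[C@@:6]1(C)[C:3](=O)[O:9][C@H:2]1c1cc(F)cc(F)c1`. As drawn, from left to right, this step is a [2+2] cycloaddition of a ketene with a carbonyl compound to a beta-lactone. Partner A is `CC[C:6](C)=[C:3]=O`, which bears C3 and C6, and partner B is `[O:9]=[CH:2]c1cc(F)cc(F)c1`, which bears C2 and O9.

The drawing gives the following. In partner A, C6 carries an ethyl and a methyl group and is double-bonded to C3, and C3 is double-bonded to its oxygen. In partner B, C2 is the aldehyde carbon on a benzene ring with two fluorines, and O9 is the aldehyde oxygen. Two bonds form, C6-C2 and C3-O9. C6-C3 drops to a single bond, and C2-O9 drops to a single bond. The drawn product holds a ring of four atoms, with one carbonyl oxygen standing outside the ring.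

From these structures the forecaster reasoned that C3 was strongly electrophilic, because it sat between two double bonds and carried the carbonyl oxygen. The forecaster judged O9 to be the best nucleophile present. It expected the approach of O9 to C3 to be the most advanced contact. It expected C3-O9 to be fairly short at the saddle point and C6-C2 to be still long. The forecaster reasoned that the ethyl and methyl groups and the two fluorines would work against each other, and it judged neither effect to be dramatic. It expected the barrier to be set by the missing catalyst and by the entropy cost of joining two molecules into a four-membered ring. The forecaster concluded that the transition state would be central overall.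

Now to the calculation, starting with the two new bonds in the optimised structure. The calculation places C6-C2 at 2.34 Å at the transition state. The forecast of 2.30 Å for C6-C2 is 0.04 Å shorter than the calculated value and counts as a hit. The other new bond comes in with C3-O9 at 1.84 Å. The forecast of 1.80 Å for C3-O9 is 0.04 Å shorter than the calculated value and counts as a hit. For scale, the path ends with C6-C2 at 1.57 Å at the product end of the path and C3-O9 at 1.37 Å.

Lengths are one measure, and bond orders are another. By bond order is meant the Wiberg bond order in the IAO basis, by charge the IAO charge, at B3LYP-D3(BJ)/def2-SVP. On that measure the new bonds show a bond order of 0.27 for C6-C2 at the transition state and a bond order of 0.39 for C3-O9. The two double bonds that end up as single ring bonds carry a bond order of 1.34 for C6-C3 and a bond order of 1.34 for C2-O9. How far have the new bonds come? C6-C2 has made 28% of its change in bond order, and C3-O9 has made 37% of its change in bond order. The two forming bonds have made 33% of their change in bond order on average. Alongside this stands a synchronicity of 0.86 at the transition state. The blind forecast that the transition state would be central does not hold: this is an early transition state.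

Turning to energies, energies are given in free energy (harmonic, 1 M) at ωB97M-V/def2-TZVP//B3LYP-D3(BJ)/def2-SVP in the gas phase, unless something else is named, and a barrier is counted from the separated molecules. The orbitals of the two molecules come in here. Partner A offers the HOMO of partner A at -5.9 eV at B3LYP-D3(BJ)/def2-SVP, and partner B offers the LUMO of partner B at -2.4 eV at B3LYP-D3(BJ)/def2-SVP. The gap from the HOMO of partner B to the LUMO of partner A at B3LYP-D3(BJ)/def2-SVP, 6.6 eV, is larger than the gap from the HOMO of partner A to the LUMO of partner B at B3LYP-D3(BJ)/def2-SVP, 3.5 eV.

Getting the two molecules into position has its price. The electronic distortion energy of partner B at B3LYP-D3(BJ)/def2-SVP in the gas phase, 6.4 kcal/mol, is smaller than that of partner A, 21.9 kcal/mol. The contact itself comes with an electronic interaction energy of -8.4 kcal/mol between the two distorted partners at the transition state at B3LYP-D3(BJ)/def2-SVP in the gas phase. For the whole step, the calculation arrives at a -18.6 kcal/mol reaction energy in free energy (harmonic, 1 M) between the separate, relaxed molecules of the two sides at ωB97M-V/def2-TZVP//B3LYP-D3(BJ)/def2-SVP in the gas phase.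

That leaves the climb, the number a chemist planning this step would look for. It appears as a barrier in electronic energy above the separated molecules at B3LYP-D3(BJ)/def2-SVP in the gas phase that comes to 20.0 kcal/mol. The second count of the climb is a barrier in free energy (harmonic, 1 M) above the separated molecules at ωB97M-V/def2-TZVP//B3LYP-D3(BJ)/def2-SVP in the gas phase that comes to 37.0 kcal/mol. The blind forecast of 32.0 kcal/mol for the barrier in free energy (harmonic, 1 M) above the separated molecules at ωB97M-V/def2-TZVP//B3LYP-D3(BJ)/def2-SVP in the gas phase lies 5.0 kcal/mol under the calculated value.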